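Notes on this pair: `CO[C:9]1=[N:5][C@@H:3](c2ccncc2)[CH2:4]1>>CO[C:9](/[N:5]=[CH:3]\c1ccncc1)=[CH2:4]` and `CO[C:9]1=[N:5][C@@H:3]([Si](C)(C)C)[CH2:4]1>>CO[C:9](/[N:5]=[CH:3]\[Si](C)(C)C)=[CH2:4]`.

The pair shown is made of two reactions of a single class: from left to right as drawn, a four-electron ring opening of a 1-azetine each time.

Same in both reactions: the left-hand side is a four-membered ring of three carbons and one nitrogen, and the right-hand side is an open chain. Going round the ring, the atoms are C9, N5, C3, C4. C9 carries a methoxy group and is double-bonded to N5, and C4 is a ring methylene. The bond changes are the same for the 4-pyridyl member and the trimethylsilyl member. C4-C3 breaks and the ring is gone. C4-C9 rises to a double bond, giving a methylene end on C9. N5-C3 rises to a double bond. C9-N5 drops to a single bond. Along the chain on the right-hand side, the order of atoms is C4, C9, N5, C3.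

The one group changed from member to member stands on C3: a 4-pyridyl ring in the 4-pyridyl member, joined through the ring carbon opposite its nitrogen, and a trimethylsilyl group in the trimethylsilyl member, joined through silicon. On the left-hand side it sits directly on C3, a ring atom bonded to C4 and N5. On the right-hand side it sits on that same C3, now the end of the chain.

The structures of reactants and products were optimised once, at B3LYP-D3(BJ)/def2-SVP, and their harmonic frequencies come from that level too; lower means more negative or less positive, and a lower member is named only where the two differ by more than 1.0 kcal/mol; the level B3LYP-D3(BJ)/def2-SVP and the gas phase are common to the four reaction energies; for both members the reaction energy is taken between the reactant and the product, each at its lowest located minimum, right-hand side less left-hand side; each free energy is that of ideal gases at 1 atm and 298.15 K.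

The reaction energies in electronic energy are 3.6 kcal/mol (the 4-pyridyl member) and 1.7 kcal/mol (the trimethylsilyl member); the difference comes to 1.9 kcal/mol, and the lower value belongs to the trimethylsilyl member.

In free energy, 2.3 kcal/mol is computed as the reaction energy of the 4-pyridyl member, 0.5 kcal/mol as that of the trimethylsilyl member, so that the trimethylsilyl member lies 1.8 kcal/mol lower.

Run the trimethylsilyl member's reaction forwards and the 4-pyridyl member's backwards, on paper: the energy of that exchange is the trimethylsilyl member's reaction energy less the 4-pyridyl member's.

The step from electronic energy to free energy changes the reaction energy of the 4-pyridyl member by -1.3 kcal/mol and that of the trimethylsilyl member by -1.2 kcal/mol; that takes the difference from -1.9 kcal/mol to -1.8 kcal/mol: a change of 0.1 kcal/mol.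

Within the class (313 counted pairs from 264 reactions), a pair's difference changes by a median of 0.4 kcal/mol, against 1.5 kcal/mol for a reaction energy alone, both as sizes; in eight pairs out of ten the change is 1.0 kcal/mol or less; for the 232 pairs that can be ranked in electronic energy, the ranking in free energy is the same in 198, reversed in none and too close to call in 34; that count includes this pair.

For a pair of the class that was not counted, take the difference in free energy to be its value in electronic energy: within 1.0 kcal/mol of that value eight times out of ten; the ranking is kept in 198 of 232 ranked pairs; for a single reaction energy the median shift is 1.5 kcal/mol, two times the difference's 0.4 kcal/mol or more; the 1.0 kcal/mol reflects how the differences scatter, not how accurate the harmonic treatment is.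

In this pair the difference changes by 0.1 kcal/mol, within the rule's 1.0 kcal/mol; the trimethylsilyl member stays the lower member, in electronic energy and in free energy.

How often such an estimate holds was counted on some computed cases of the class; for further cases it may hold less often.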